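`C[N:5]([C:4](C1OCCO1)=[O:7])[Si:1](C)(C)C`

Bonds to settle: Si1-O7 has to form and Si1-N5 has to break, in `C[N:5]([C:4](C1OCCO1)=[O:7])[Si:1](C)(C)C>>C/[N:5]=[C:4](\C1OCCO1)[O:7][Si:1](C)(C)C`. As drawn, from left to right, this step is a 1,3-shift of a silyl group from nitrogen to oxygen.

Now the reactant, group by group. It is an amide whose nitrogen, N5, bears three groups: a methyl group, the trimethylsilyl group through Si1, and the carbonyl carbon C4. There is no hydrogen on N5. C4 bears N5, the doubly bonded O7 and one carbon of a dioxolane ring. That ring has five members: two oxygens, two methylene carbons, and the carbon joined to C4, which sits between the two oxygens and bears one hydrogen. Si1 bears three methyl groups besides N5.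

Written as a chain, the reacting atoms run Si1, N5, C4, O7: the silicon stands on one end of the N5-C4-O7 unit, and the bond it has to make goes to the other end. Neither side of the arrow shows a formal charge, and both sides hold the same atoms, so the two structures are isomers. The bonds of the unit change as well: C4-O7 drops to a single bond, and N5-C4 rises to a double bond. None of the ring bonds and none of the methyl groups on Si1 appear among the changes.

The product is a silyl imidate: O7 now bears Si1 and C4, N5 bears its methyl group and the new double bond, and as drawn that methyl group stands trans to O7 across N5-C4.

Counted from the reactant at its lowest located minimum; in this class one molecule passes through the saddle point; all at B3LYP-D3(BJ)/def2-SVP in the gas phase, the geometries and harmonic frequencies too. Added here is the change in zero-point energy, the energy that a molecule's vibrations keep even at absolute zero. 18.8 kcal/mol in electronic energy, 18.0 kcal/mol with zero-point energy: a correction of -0.8 kcal/mol. 104 reactions of the class are counted: their median correction is -0.5 kcal/mol, and four of five run from -0.8 kcal/mol to -0.3 kcal/mol. What to try on a further reaction of the class: take off 0.5 kcal/mol, allow a margin of 0.3 kcal/mol; at least four cases in five stayed inside that. 18.8 kcal/mol less 0.5 kcal/mol leaves 18.3 kcal/mol; computed: 18.0 kcal/mol; the gap, 0.3 kcal/mol, lies inside the margin.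

How often such an estimate holds was counted on some computed cases of the class; for further cases it may hold less often.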